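We begin at the reactant end of the path, with both partners on the board exactly as drawn: `CCC(=O)c1cccc([C:9]#[N+:5][S-:7])c1.Cl[C:6]#[CH:2]>>CCC(=O)c1cccc(-[c:9]2[n:5][s:7][cH:2][c:6]2Cl)c1`. The step drawn here, read from left to right, is a 1,3-dipolar cycloaddition of a nitrile sulfide to an alkyne. Let us read the left side slowly, atom by atom. One partner, `CCC(=O)c1cccc([C:9]#[N+:5][S-:7])c1`, is a benzene ring with two substituents in a meta relationship. One substituent is a propanoyl group, and its atoms carry no labels. The other substituent is the reacting unit of three atoms: C9 stands on the benzene ring, C9 is joined to N5 by a triple bond, and N5 is joined to S7 by a single bond. N5 carries the formal positive charge and S7 the formal negative charge. The other partner, `[CH:2]#[C:6]Cl`, has two carbons joined by a triple bond: C6 bears the chlorine and C2 bears the hydrogen.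

Now we look across the arrow. On the right stands `CCC(=O)c1cccc(-[c:9]2[n:5][s:7][cH:2][c:6]2Cl)c1`, with a new ring of five atoms attached to the benzene ring. Going round that new ring from the benzene side, we meet C9, N5, S7, C2 and C6, and C6 closes back onto C9. C6 still carries the chlorine and C2 the hydrogen. Two bonds form: C9-C6 and S7-C2. C9-C6 joins the carbon on the benzene ring to the chlorine-bearing carbon, and S7-C2 joins the sulfur to the hydrogen-bearing carbon. The triple bonds C9-N5 and C6-C2 of the left side are ring bonds on the right side.

Two things are still open on our board: where the transition state lies and how high it stands. For all that comes now, barriers are counted from the complex of the two partners; unless something else is named they are given in electronic energy, in the gas phase, at B3LYP-D3(BJ)/def2-SVP. By bond order is meant the Wiberg bond order in the IAO basis, by charge the IAO charge. The path has a single stage.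

Where on the path does the transition state lie? The transition state lies at 23% of the stretch of the path in which the bonds change. Judged by how far the bond changes have come, the transition state is early. And how high does that point stand, with what distances at C9-C6 and S7-C2? At 23% of the stretch of the path in which the bonds change the electronic energy at B3LYP-D3(BJ)/def2-SVP in the gas phase is 16.2 kcal/mol above the complex of the two partners, with C9-C6 at 2.39 Å (bond order 0.21), S7-C2 at 2.67 Å (0.25). The climb comes out as a barrier in electronic energy above the complex of the two partners at B3LYP-D3(BJ)/def2-SVP in the gas phase that comes to 16.2 kcal/mol. Right beside it stands a barrier in electronic energy above the complex of the two partners at ωB97M-V/def2-TZVP//B3LYP-D3(BJ)/def2-SVP in the gas phase that comes to 18.4 kcal/mol.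

Then we look at C9-C6 and S7-C2 once more: at 76% of the stretch of the path in which the bonds change the electronic energy at B3LYP-D3(BJ)/def2-SVP in the gas phase is 38.2 kcal/mol below the complex of the two partners, with C9-C6 at 1.59 Å (bond order 1.02), S7-C2 at 2.18 Å (0.93). At 76% of that stretch the path is not yet at its end: the energy there lies 38.2 kcal/mol above the minimum at the product end of the path. The calculation gives a -76.4 kcal/mol reaction energy in electronic energy between the minima at the two ends of the path at B3LYP-D3(BJ)/def2-SVP in the gas phase. This step's reaction energy is better taken from ωB97M-V/def2-TZVP, which on the same geometries gives -85.0 kcal/mol.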